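Which groups sit on or next to the reacting atoms of `[CH:8]#[N+:3][CH2-:5].COC(=O)[C:9]#[N:7]>>COC(=O)[C:9]1=[N:7][CH2:5][N:3]=[CH:8]1`? In `[CH:8]#[N+:3][CH2-:5]` the three atoms form a chain that runs C8, N3, C5. C8 is a carbon with one hydrogen, triply bonded to N3. N3 carries the formal positive charge and has no group beyond its two neighbours in the chain. C5 is a methylene end with two hydrogens and the formal negative charge. The two ends of this chain therefore bear hydrogens alone. In `COC(=O)[C:9]#[N:7]` the nitrile carbon C9 carries the ester group, attached through its carbonyl carbon, and a methoxy group sits on that carbonyl carbon. N7 is a terminal nitrogen with no substituent. Among the four atoms that take up new bonds, C9 is thus the one that bears a group other than hydrogen.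

The step drawn here, read from left to right, is a 1,3-dipolar cycloaddition of a nitrile ylide to a nitrile.

Which new bonds join the two molecules? Two bonds form. C8-C9 joins the hydrogen-bearing end of the ylide to the ester-bearing carbon of the nitrile. C5-N7 joins the methylene end of the ylide to the nitrile nitrogen.

What becomes of the nitrile? C9-N7 is drawn as a triple bond in `COC(=O)C#N` and as a double bond in `COC(=O)C1=NCN=C1`.

Does anything leave? Every atom of both reactants stands in the product, and no bond is drawn as broken.

What does the product look like? `COC(=O)[C:9]1=[N:7][CH2:5][N:3]=[CH:8]1` holds a five-membered ring of C9, N7, C5, N3 and C8: three carbons and two nitrogens. Each nitrogen has a double bond to a ring carbon, N7 to C9 and N3 to C8. C5 stands between the two nitrogens as the methylene of the ring, with its two hydrogens. C8 still bears its hydrogen. C9 still bears the ester group, which stands outside the ring. Neither nitrogen carries a substituent, and the product is drawn with no formal charges.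

Counted from the complex of the two partners, the energies are electronic, at B3LYP-D3(BJ)/def2-SVP in the gas phase; how far a bond has come is measured by the share made of its change in Wiberg bond order from end to end of the path.

This step's barrier is 7.3 kcal/mol and its reaction energy -59.8 kcal/mol.

The saddle point has C8-C9 at 2.25 Å (bond order 0.26) and C5-N7 at 2.33 Å (bond order 0.24).

At the saddle point the two forming bonds have come 23% of their way on the mean; its class, 32 steps computed alike, has a median of 23%, with eight of ten from 18% to 24%: this step lies at that median.

Halved at the median of their reaction energies, -57.0 kcal/mol, these steps show a median of 22% at the saddle points of the more downhill half and of 24% in the other half: in this class the bonds have come less far at the saddle points of the more downhill steps; this step is of the more downhill half.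

Three classes, computed alike and ordered by their median reaction energies, each with that median and, behind it, the median of how far the bonds have come at its saddle points: this step's class, 32 steps: -57.0 kcal/mol, 23%; a 1,3-dipolar cycloaddition of a nitrile sulfide to a carbonyl group, 56 steps: -23.5 kcal/mol, 32%; a [2+2] cycloreversion of a cyclobutanone to a ketene and an alkene, 35 steps: +22.7 kcal/mol, 52%.

A next step of this step's class has 5 points to allow for around the class's median: eight of ten or more of its steps keep within that; less far the more downhill that next step is. At the more reliable ωB97M-V/def2-TZVP the median reaction energy for the 1,3-dipolar cycloaddition of a nitrile sulfide to a carbonyl group would be about -36 kcal/mol in place of -23.5 kcal/mol.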